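`CC(C)C[C@@H:1]1[CH:3]=[C:4](C(F)(F)F)[O:8]1`

A: The one bond that has to break is O8-C1, in the step `CC(C)C[C@@H:1]1[CH:3]=[C:4](C(F)(F)F)[O:8]1>>CC(C)C/[CH:1]=[CH:3]/[C:4](C(F)(F)F)=[O:8]`. No bond forms between atoms that stand apart in the reactant. The reactant holds a ring of four atoms: C1, C3, C4 and O8. C1 carries a hydrogen and the isobutyl chain, C3 carries a hydrogen, and C4 carries the trifluoromethyl group. O8 is bonded to C1 and to C4, and the ring double bond joins C3 and C4. The product is an open chain that runs from C1 through C3 and C4 to O8. C1 keeps the isobutyl chain and C4 keeps the trifluoromethyl group.

B: As drawn, from left to right, this step is a four-electron ring opening of a 2H-oxete. The drawing shows further changes. O8-C4 rises to a double bond, C3-C1 rises to a double bond, and C4-C3 drops to a single bond. The double bond between C1 and C3 is drawn trans. O8 ends as a carbonyl oxygen on C4.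

A: With the atoms and groups named, we can follow the path. Here the level is B3LYP-D3(BJ)/def2-SVP in the gas phase, energies are told in electronic energy and a barrier is measured from the minimum at the reactant end of the path, save where something else is named. The bond orders are of Wiberg's kind, in the IAO basis.

B: Take O8-C1 in the ring. What length, bond order and energy does it have on the climb?

A: In the calculation, at 23% of the stretch of the path in which the bonds change, the electronic energy at B3LYP-D3(BJ)/def2-SVP in the gas phase is 14.8 kcal/mol above the minimum at the reactant end of the path, with O8-C1 at 1.77 Å (bond order 0.74).

B: Where does the transition state lie?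

A: The transition state comes at 55% of the stretch of the path in which the bonds change.

B: How high is it?

A: The climb to it comes out as a 21.3 kcal/mol barrier at B3LYP-D3(BJ)/def2-SVP in the gas phase, in electronic energy, above the minimum at the reactant end of the path. Beside that stands a 24.1 kcal/mol barrier at ωB97M-V/def2-TZVP//B3LYP-D3(BJ)/def2-SVP in the gas phase, in electronic energy, above the minimum at the reactant end of the path.

B: And how far has the breaking bond O8-C1 changed at that saddle point?

A: At the transition state the breaking bond stands at 50% of its change in bond order; under 40% counts as early and over 60% as late, so it is central; the per cent of the stretch measures something else, the place on the way.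

B: Where along the stretch does O8-C1 reach the midpoint of its change?

A: O8-C1 has made half of its change by 55% of the stretch of the path in which the bonds change.

B: C1 and O8 share no bond in the product. Where does O8-C1 stand on the far side of the transition state?

A: On the computed path, at 94% of the stretch of the path in which the bonds change, the electronic energy at B3LYP-D3(BJ)/def2-SVP in the gas phase is 10.3 kcal/mol above the minimum at the reactant end of the path, with O8-C1 at 2.28 Å (bond order 0.14). At 94% of that stretch the path is not yet at its end: the energy there lies 38.4 kcal/mol above the minimum at the product end of the path. The calculation gives a reaction energy of -28.1 kcal/mol at B3LYP-D3(BJ)/def2-SVP in the gas phase, in electronic energy, between the minima at the two ends of the path.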